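A: In `C[Si](C)(C)[C:2]1=[CH:5][S:6][C@H:1]1C>>C[Si](C)(C)/[C:2](=[CH:1]\C)[CH:5]=[S:6]`, S6-C1 is the one bond that breaks, and no new connection forms between atoms that were apart.

B: What else changes in the drawing?

A: The ring as drawn has four atoms, and the chain drawn on the right has none. S6-C5 rises to a double bond, C2-C1 rises to a double bond, and C5-C2 drops to a single bond. The silyl group stays on C2 and the methyl group stays on C1.

B: What do we call it?

A: The step drawn here, read from left to right, is a four-electron ring opening of a 2H-thiete.

B: How high is the saddle point, then, and which number do we call the barrier?

A: Start with the convention: energies are given in electronic energy at ωB97M-V/def2-TZVP//B3LYP-D3(BJ)/def2-SVP in the gas phase and a barrier is counted from the reactant at its lowest located minimum, unless something else is named. On that footing, the ring opening meets a barrier of 26.4 kcal/mol in electronic energy above the reactant at its lowest located minimum at ωB97M-V/def2-TZVP//B3LYP-D3(BJ)/def2-SVP in the gas phase.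

B: Now add the vibrations. Where does the zero-point term put it?

A: With that term the step has a barrier of 25.1 kcal/mol in electronic energy with zero-point energy above the reactant at its lowest located minimum at ωB97M-V/def2-TZVP//B3LYP-D3(BJ)/def2-SVP in the gas phase.

B: And enthalpy?

A: The calculation places it at a barrier of 25.1 kcal/mol in enthalpy above the reactant at its lowest located minimum at ωB97M-V/def2-TZVP//B3LYP-D3(BJ)/def2-SVP in the gas phase.

B: Next comes free energy. What exactly is the free energy of activation?

A: It is the difference in that quantity between the transition state and the reactant, at a stated temperature and standard state. For this ring the step shows a barrier of 24.8 kcal/mol in free energy (harmonic, 1 atm) above the reactant at its lowest located minimum at ωB97M-V/def2-TZVP//B3LYP-D3(BJ)/def2-SVP in the gas phase.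

B: And at the geometry level alone?

A: At B3LYP-D3(BJ)/def2-SVP in the gas phase, free energy (harmonic, 1 atm) in place of electronic energy lowers the barrier, counted from the reactant at its lowest located minimum, by 1.6 kcal/mol.

B: What does the treatment of the low modes do?

A: Changing that treatment gives a barrier of 24.9 kcal/mol in free energy (low modes after Grimme, 1 atm) above the reactant at its lowest located minimum at ωB97M-V/def2-TZVP//B3LYP-D3(BJ)/def2-SVP in the gas phase.

B: And the standard state?

A: Changing it in the harmonic treatment gives a barrier of 24.8 kcal/mol in free energy (harmonic, 1 M) above the reactant at its lowest located minimum at ωB97M-V/def2-TZVP//B3LYP-D3(BJ)/def2-SVP in the gas phase. The other treatment then has a barrier of 24.9 kcal/mol in free energy (low modes after Grimme, 1 M) above the reactant at its lowest located minimum at ωB97M-V/def2-TZVP//B3LYP-D3(BJ)/def2-SVP in the gas phase.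

B: There is one molecule here and no partner to separate from. Is there a second place to start the count?

A: There is, the end of the path itself, and from there the ring opening has a barrier of 26.4 kcal/mol in electronic energy above the minimum at the reactant end of the path at ωB97M-V/def2-TZVP//B3LYP-D3(BJ)/def2-SVP in the gas phase.

B: Where does the step lead?

A: The step has a reaction energy of 2.7 kcal/mol in electronic energy between the minima at the two ends of the path at ωB97M-V/def2-TZVP//B3LYP-D3(BJ)/def2-SVP in the gas phase.

B: The geometry level has a reaction energy of -2.7 kcal/mol in electronic energy between the minima at the two ends of the path at B3LYP-D3(BJ)/def2-SVP in the gas phase.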